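Start from what sits on the reacting atoms in the drawing: `C[c:8]1[cH:4][cH:5]c(=O)o[cH:1]1.O=[N+]([O-])c1ccc([C:7]#[CH:9])cc1>>C[C:8]1=[CH:4][C@H:5]2C(=O)O[C@@H:1]1[C:7](c1ccc([N+](=O)[O-])cc1)=[CH:9]2`. As drawn, from left to right, this step is a Diels-Alder reaction of a 2-pyrone with an alkyne.

Begin with the pyrone, `C[c:8]1[cH:4][cH:5]c(=O)o[cH:1]1`. It is a six-membered ring holding one ring oxygen and one carbonyl carbon, and its other four ring atoms carry the labels. C5 stands next to the carbonyl carbon and bears one hydrogen. C1 stands next to the ring oxygen and also bears one hydrogen. These two are the pyrone atoms that gain new bonds to the alkyne. Between them lie C4, with one hydrogen, and C8, with the methyl group. C8 is bonded to C1, and C4 is bonded to C5.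

The alkyne, `O=[N+]([O-])c1ccc([C:7]#[CH:9])cc1`, has two different ends. C9 is the terminal carbon and bears one hydrogen. C7 bears a benzene ring, and that ring carries a nitro group para to the alkyne.

Two bonds form. C5-C9 joins the hydrogen-bearing alkyne end to the pyrone carbon beside the carbonyl, and C1-C7 joins the aryl-bearing alkyne end to the pyrone carbon beside the ring oxygen. Inside the pyrone, C4-C8 rises to a double bond, while C5-C4 and C8-C1 each drop to a single bond. The C9-C7 triple bond becomes a double bond.

The product, `C[C:8]1=[CH:4][C@@H:5]2[CH:9]=[C:7](c3ccc([N+](=O)[O-])cc3)[C@H:1]1OC2=O`, holds a new six-membered carbon ring made of C1, C7, C9, C5, C4 and C8. The carbonyl carbon and the ring oxygen now form a lactone bridge across that ring, from C5 to C1. C7 keeps its aryl ring, C9 its hydrogen and C8 its methyl group.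

Gas phase, electronic energies, barriers from the separated molecules; the geometries come from B3LYP-D3(BJ)/def2-SVP. This step's barrier reads 23.2 kcal/mol at M06-2X/def2-TZVP and 22.6 kcal/mol at ωB97M-V/def2-TZVP, a move by -0.6 kcal/mol. Eight of ten of the 30 steps of its class computed alike show a move between -1.0 kcal/mol and -0.2 kcal/mol, with a median of -0.6 kcal/mol: this step lies inside that span. A next step of this class computed alike: its barrier at M06-2X/def2-TZVP plus the class's median, give or take 0.4 kcal/mol, is what to expect at ωB97M-V/def2-TZVP: it held in eight of ten or more of these steps. For this step the sum is 22.6 kcal/mol and the barrier at ωB97M-V/def2-TZVP 22.6 kcal/mol: 0.0 kcal/mol apart, within the allowance; with nothing added the two barriers lie 0.6 kcal/mol apart; this step is one of the 30 steps counted.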